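`CCOC(=O)/[CH:7]=[CH:8]/[O:4][CH2:6][C:5]#[CH:3]>>CCOC(=O)[C@H:7]([CH:3]=[C:5]=[CH2:6])[CH:8]=[O:4]`

`N#Cc1ccc(/[CH:7]=[CH:8]/[O:4][CH2:6][C:5]#[CH:3])cc1>>N#Cc1ccc([C@H:7]([CH:3]=[C:5]=[CH2:6])[CH:8]=[O:4])cc1`

One class holds both reactions shown: taken from left to right as drawn, either one is a propargyl Claisen-type [3,3]-sigmatropic rearrangement to an allene.

The two reactions differ in one group: the ethoxycarbonyl member carries an ethoxycarbonyl group on C7 where the 4-cyanophenyl member carries a 4-cyanophenyl group. On the left-hand side of each stands one molecule, an enol ether: C7 and C8 are joined by a double bond, and O4 links C8 to the methylene carbon C6, which bears the terminal alkyne C5-C3. On the right-hand side stands one molecule as well, in which C7 is a saturated carbon bearing an aldehyde group, through C8, and an allene, through C3. The same bonds change in both members. C7-C3 is a new bond, and O4-C6 breaks. C8-O4 rises to a double bond, and so does C6-C5. C7-C8 drops to a single bond. C5-C3, triple on the left-hand side, is double on the right-hand side. The varied group is bonded to C7 on both sides, so it sits directly on an atom whose bonds change. In the 4-cyanophenyl member, the cyano group stands on the ring carbon opposite the one bonded to C7.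

Reactants and products keep the structures optimised at B3LYP-D3(BJ)/def2-SVP, at whichever level their energy is computed; the reaction energies compared are electronic ones, for the gas phase; a difference of 1.0 kcal/mol or less is too close to call; above that, the lower reaction energy is the more negative or less positive one; either member's reaction energy is a difference between the reactant and the product, each at its lowest located minimum: right-hand side less left-hand side. At B3LYP-D3(BJ)/def2-SVP, -15.9 kcal/mol is computed as the reaction energy of the ethoxycarbonyl member, -18.9 kcal/mol as that of the 4-cyanophenyl member: the 4-cyanophenyl member is lower in reaction energy by 3.0 kcal/mol. The reaction energies at B3LYP-D3(BJ)/def2-TZVP are -16.2 kcal/mol (the ethoxycarbonyl member) and -18.5 kcal/mol (the 4-cyanophenyl member); the 4-cyanophenyl member's reaction energy is the lower of the two, by 2.3 kcal/mol. Subtracting the ethoxycarbonyl member's reaction energy from the 4-cyanophenyl member's gives the energy of a formal exchange: the 4-cyanophenyl member's reaction forwards, the ethoxycarbonyl member's backwards. The shifts from B3LYP-D3(BJ)/def2-SVP to B3LYP-D3(BJ)/def2-TZVP are -0.3 kcal/mol (the ethoxycarbonyl member) and +0.4 kcal/mol (the 4-cyanophenyl member); the difference was -3.0 kcal/mol and becomes -2.3 kcal/mol: a change of 0.7 kcal/mol. Within the class (80 counted pairs from 55 reactions), a reaction energy shifts by 0.3 kcal/mol in the median, a difference by 0.5 kcal/mol (sizes only); eight in ten differences change by 0.9 kcal/mol at most; for the 70 pairs that can be ranked at B3LYP-D3(BJ)/def2-SVP, the ranking at B3LYP-D3(BJ)/def2-TZVP is the same in 66, reversed in none and too close to call in 4; this pair was itself counted for the class. For one more pair from the class, the difference at B3LYP-D3(BJ)/def2-SVP is kept as the estimate at B3LYP-D3(BJ)/def2-TZVP, with 0.9 kcal/mol either way covering eight cases out of ten; the lower member stays the lower in 66 of 70 pairs that can be ranked; for a single reaction energy the median shift, 0.3 kcal/mol, is not above the 0.5 kcal/mol by which a difference changes; what is measured is the change of level, not the error of either level. The rule, applied to this pair, misses by 0.7 kcal/mol, within the 0.9 kcal/mol allowed; the ranking is the same both times: the 4-cyanophenyl member lies lower at B3LYP-D3(BJ)/def2-SVP and at B3LYP-D3(BJ)/def2-TZVP.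

How often such an estimate holds was counted on some computed cases of the class; for further cases it may hold less often.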